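Bonds to make, read straight off `C/[N:7]=[N+:6](\C)[N-:3]C(=O)C(F)(F)F.CO/[CH:5]=[CH:9]/C>>CO[C@H:5]1[N:7](C)[N:6](C)[N:3](C(=O)C(F)(F)F)[C@@H:9]1C`: N7-C5 and N3-C9.

As drawn, from left to right, this step is a 1,3-dipolar cycloaddition of an azimine to an alkene.

Left side, first molecule: the azimine, a chain of three nitrogens. N7 carries a methyl group and a double bond to N6. N6 carries a methyl group of its own and the formal plus charge. N3 carries the formal minus charge and a trifluoroacetyl group, attached through its carbonyl carbon.

Left side, second molecule: the alkene, with C5 and C9 joined by the double bond. C5 carries a methoxy group and one hydrogen, C9 a methyl group and one hydrogen, and as drawn the methoxy and methyl groups stand trans across C5-C9.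

Right side: one neutral molecule, with no formal charges anywhere. It is a saturated five-membered ring of three nitrogens in a row and two carbons.

Nothing is broken outright. N7-N6 drops to a single bond, and C5-C9 drops to a single bond.

Note the pairing of the ends. The new bond N7-C5 ties the methyl-bearing end of the azimine to the methoxy-bearing carbon of the alkene. The new bond N3-C9 ties the acylated end to the methyl-bearing carbon. N7 and N3 each gain a third neighbour, and the charges on N6 and N3 are gone from the drawing. C5 and C9 are stereocentres in the product, each drawn with a defined configuration.

Reaction energies are differences between the separate, relaxed molecules of the two sides; all energies are electronic energies in the gas phase; only the level of the energy changes: the geometries are those of B3LYP-D3(BJ)/def2-SVP.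

For this step the calculation gives a reaction energy of -43.5 kcal/mol at M06-2X/def2-TZVP and of -46.9 kcal/mol at ωB97M-V/def2-TZVP; that is a shift of -3.4 kcal/mol.

Among the 232 steps counted for this class, the shift has a median of -2.1 kcal/mol, eight of ten from -2.6 kcal/mol to -1.2 kcal/mol; this step, one of those counted, lies under that span.

As to a further step of the class, the estimate of the reaction energy at ωB97M-V/def2-TZVP is the value at M06-2X/def2-TZVP less 2.1 kcal/mol, with a margin of 0.9 kcal/mol, as far as that span reaches from the median; that margin is on the change of level alone.

For this step the rule yields -43.5 kcal/mol less 2.1 kcal/mol, that is -45.6 kcal/mol, where ωB97M-V/def2-TZVP gives -46.9 kcal/mol, 1.3 kcal/mol away, outside the margin.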